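At the reactant end of the path, each of the two partners carries the bonds drawn on the left of this scheme: `[CH2:9]=[O+:2][O-:6].O=C/[CH:7]=[CH:8]/c1ccco1>>O=C[C@H:7]1[O:6][O:2][CH2:9][C@@H:8]1c1ccco1`. The step drawn here, read from left to right, is a 1,3-dipolar cycloaddition of a carbonyl oxide to an alkene. The dipole `[CH2:9]=[O+:2][O-:6]` is a chain of three heavy atoms: C9, a methylene end, is doubly bonded to the middle atom O2, which bears the formal positive charge, and O2 is singly bonded to O6, which bears the formal negative charge. The alkene `O=C/[CH:7]=[CH:8]/c1ccco1` has a double bond between C7 and C8; C7 bears the formyl group, and C8 bears the furan ring, attached through a ring carbon next to the ring oxygen. The two substituents stand trans across that double bond as drawn. The drawn product `O=C[C@H:7]1[O:6][O:2][CH2:9][C@@H:8]1c1ccco1` contains a five-membered ring of three carbon atoms and two neighbouring oxygen atoms. Two bonds form, C9-C8 and O6-C7. C9-O2 drops to a single bond, and C8-C7 drops to a single bond. The two oxygen atoms stay bonded to each other. In the ring, the formyl group stands on C7 and the furan ring on C8. The transition state on this path is exo, with the formyl group as reference group, and s-cis.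

Two conventions apply from here on. The level is B3LYP-D3(BJ)/def2-SVP in the gas phase and the energies are given in electronic energy, unless something else is named; a barrier is counted from the complex of the two partners. By bond order is meant the Wiberg bond order in the IAO basis, by charge the IAO charge. The atoms to look at are C9 with C8 and O6 with C7: at 2% of the stretch of the path in which the bonds change the electronic energy at B3LYP-D3(BJ)/def2-SVP in the gas phase is 0.5 kcal/mol above the complex of the two partners, with C9-C8 at 2.58 Å (bond order 0.11), O6-C7 at 2.52 Å (0.10). The path runs in one stage. Where does the transition state lie? The transition state comes at 29% of the stretch of the path in which the bonds change. How high does it stand? The calculation finds a barrier in electronic energy above the complex of the two partners at B3LYP-D3(BJ)/def2-SVP in the gas phase that comes to 1.7 kcal/mol, beside a barrier in electronic energy above the complex of the two partners at ωB97M-V/def2-TZVP//B3LYP-D3(BJ)/def2-SVP in the gas phase that comes to 2.8 kcal/mol. How far have the two forming bonds come at that point? The two forming bonds have made 22% of their change in bond order at the transition state, on average: by that measure (under 40% early, over 60% late) it is early; where it lies on the way, in per cent of the stretch, is another measure. Attention returns to C9-C8 and O6-C7: at 99% of the stretch of the path in which the bonds change the electronic energy at B3LYP-D3(BJ)/def2-SVP in the gas phase is 38.6 kcal/mol below the complex of the two partners, with C9-C8 at 1.57 Å (bond order 0.94), O6-C7 at 1.54 Å (0.89). At 99% of that stretch the path is not yet at its end: the energy there lies 6.2 kcal/mol above the minimum at the product end of the path. The step carries a -44.8 kcal/mol reaction energy in electronic energy between the minima at the two ends of the path at B3LYP-D3(BJ)/def2-SVP in the gas phase. On the same geometries the more reliable ωB97M-V/def2-TZVP puts this step's reaction energy about 7 kcal/mol lower than B3LYP-D3(BJ)/def2-SVP does, which would make it about -52 kcal/mol.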